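A: The bonds that form and break belong to this step, between a tetralone carrying a methylbenzyl ether and a ruthenium hydride: `Cc1ccc(COc2ccc3c(c2)[C:3](=[O:6])CCC3)cc1.[RuH:5]<-1<-2<-3<-4<-5<-6(<-[cH]7[cH]6[cH]2[cH]5[cH]4[cH]73)[N](S(=O)(=O)C)CC[NH2:4]1>>Cc1ccc(COc2ccc3c(c2)[C@@H:3]([OH:6])CCC3)cc1.[Ru:5]1<-2<-3<-4<-5<-6([NH:4]CC[N]1S(C)(=O)=O)<-[cH]1[cH]6[cH]2[cH]3[cH]4[cH]51`. By the drawing, C3-H5 and O6-H4 form, and Ru5-H5 and N4-H4 break.

B: In kind, the step is a transfer of two hydrogens, one from ruthenium and one from nitrogen, to a carbonyl group.

A: What sits on the metal?

B: The ligands of Ru5 at the start include benzene and a mesylated ethylenediamine. H5 sits on Ru5 and H4 on N4, while C3 carries O6 in the saturated ring of the tetralone.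

A: Which method was used?

B: Both geometries and energies come from a neural network potential named OrbMol v2. The two molecules lie together as one complex at the start and at the end. In the arrangement computed, the aromatic ring on C3 faces the ring ligand of Ru5.

A: The forecaster had the drawing, the kind of step, the method and a note on the starting form, and no number. The forecaster read the start as a hydrogen-bonded pair, with N4-H4 donating to O6, and judged that this contact already polarised the carbonyl, leaving little reorganisation and a modest barrier. It reasoned that the sulfonyl group drained the metal and left the hydride only moderately rich, yet also acidified N4-H4, and it took these effects to cancel roughly. It gave the ether oxygen only a mild effect on C3 and expected an attractive contact between the fused aromatic ring and the benzene ligand to ease the saddle point slightly. It expected an asynchronous transfer, with the hydride moving first and the proton following as O6 turned basic, and it judged the saddle point somewhat early to central, with H4 still largely on N4. It reasoned that nitrogen donation and a retained hydrogen bond from the new alcohol supported the unsaturated metal amide, and that the new carbon-hydrogen and oxygen-hydrogen bonds nearly paid the cost, leaving the step slightly uphill.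

B: Now the calculation. OrbMol v2 imitates ωB97M-V/def2-TZVPD, and a small network trained at this level on similar steps corrected the electronic energies. Zero-point energy is left out of the electronic energies, while a hydrogen moves in this step. Gas-phase electronic energy is meant, measured from the starting form. The path crosses a 21.5 kcal/mol barrier. A single arrangement and conformer of the partners was followed, and a lower one may exist. For the barrier the forecast stood at 8.0 kcal/mol, 13.5 kcal/mol too low. The step ends 10.7 kcal/mol above its start. On the end minus the start the forecaster said 3.0 kcal/mol, which is 7.7 kcal/mol too low. The end form faces a barrier of 10.8 kcal/mol for the way back.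

A: Where do the moving hydrogens sit?

B: At the transition state the hydride lies nearer to carbon than to the metal but still bridges both, and the proton is on the move. C3-H5 is 1.23 Å at the saddle. The guess of 1.60 Å for C3-H5 at the saddle ended up 0.37 Å too long. Ru5-H5 comes to 1.93 Å at the transition state. On Ru5-H5 in the transition structure the forecaster gave 1.75 Å, which is 0.18 Å too short. At the transition state O6-H4 comes to 1.31 Å. N4-H4 measures 1.18 Å at the transition state.

A: And the heavier atoms around them?

B: At the transition state O6-C3 stands at 1.33 Å. Ru5-N4 is 2.09 Å in the transition state. The angle Ru5-H5-C3 measures 146° in the transition structure. The angle N4-H4-O6 measures 168° at the saddle.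

A: What about the ends of the path?

B: Bond lengths at the start and the end are left out, as too few were checked. The path runs through to the alcohol, and it is less sure that no ion pair, with the hydride alone moved, lies on the way behind a saddle point of its own.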